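Tutor, in `O[NH:4][CH2:6]O>>O/[N:4]=[CH:6]/O.[H][H]`, which atoms take part, which bonds change, and what barrier does this step have?

Start with the ring of atoms in which the bonds change: at the saddle point C6, N4, H4 and H6 form a ring of four atoms. The class of this step gathers steps that start from one molecule, drawn from two public data sets and recomputed at one level, in each of which, as here, a hydrogen-hydrogen bond forms, a carbon-hydrogen bond breaks, a hydrogen-nitrogen bond breaks and a carbon-nitrogen single bond becomes a double bond. For the class it counts which bonds change and which of them share an atom, nothing else in the molecule; no member has more than 8 non-hydrogen atoms.

Now look at the molecule at the start, `O[NH:4][CH2:6]O`. It is an open chain of four non-hydrogen atoms: a hydroxyl oxygen, N4, C6 and a second hydroxyl oxygen. N4 carries one hydroxyl group and H4, and it is joined to C6. C6 carries the other hydroxyl group, H6 and one further hydrogen. As drawn, C6 has four single bonds and N4 has three, and no atom carries a formal charge. H6 and H4 stand on neighbouring atoms, C6 and N4. In this step C6-H6 breaks and N4-H4 breaks. H4-H6 forms, and this new bond makes the hydrogen molecule `[H][H]`. C6-N4 rises to a double bond. That double bond is what is new in the other product, `O/[N:4]=[CH:6]/O`, where C6 now bears one hydrogen and a hydroxyl group, and N4 bears a hydroxyl group alone.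

One level throughout, B3LYP-D3(BJ)/def2-SVP, gas phase, geometries and harmonic frequencies included; in this class one molecule passes through the saddle point; each barrier is taken from the minimum at the reactant end of the path. At absolute zero the vibrations still hold energy, the zero-point energy; its change up to the saddle point corrects the electronic barrier. -7.3 kcal/mol: that is the correction of this step, whose barrier is 93.9 kcal/mol in electronic energy and 86.6 kcal/mol with zero-point energy. 50 steps of the class are counted: their median correction is -6.8 kcal/mol, and four of five run from -8.1 kcal/mol to -6.3 kcal/mol; this step's correction lies inside that range. For a further step of the class: its electronic barrier less 6.8 kcal/mol, margin 1.3 kcal/mol: enough in at least four of five counted steps. Tried on this step: 93.9 kcal/mol with 6.8 kcal/mol taken off comes to 87.1 kcal/mol; the calculation gives 86.6 kcal/mol: 0.5 kcal/mol off, inside the margin.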